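In the reactant `N#CO[C@@H:2]([CH:4]=[CH2:6])[O:9][c:5]1[cH:8][cH:10][cH:11][cH:3][cH:12]1` the carbon C2 carries four different neighbours: a hydrogen, the oxygen of a cyanate group, the vinyl group C4=C6 and the ether oxygen O9, which in turn is bound to C5 of a phenyl ring. C8 is the ring carbon next to C5 and bears a hydrogen. The chain O9, C2, C4, C6 and the ring edge C5, C8 thus offer six atoms in a row. In the product `N#CO/[CH:2]=[CH:4]/[CH2:6][C@H:8]1[C:5](=[O:9])[CH:12]=[CH:3][CH:11]=[CH:10]1` the C8-C6 bond forms and the O9-C2 bond breaks. C5-O9 rises to a double bond, giving a ketone, and C2-C4 rises to a double bond that keeps the cyanate group on C2, while C4-C6 drops to a single bond. C8 becomes a saturated ring carbon, leaving a cyclohexadienone with alternating bonds in the place of the phenyl ring. The calculation locates a saddle point of chair shape for this step.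

How high is the barrier, and how does the answer depend on what is meant by the word? A convention comes before any value: unless something else is named, an energy here is an electronic energy at ωB97M-V/def2-TZVP on geometries from B3LYP-D3(BJ)/def2-SVP in the gas phase, and a barrier is counted from the reactant at its lowest located minimum. On that footing the step has a barrier in electronic energy above the reactant at its lowest located minimum at ωB97M-V/def2-TZVP//B3LYP-D3(BJ)/def2-SVP in the gas phase that comes to 43.8 kcal/mol.

The kind of energy is varied next. With vibrational corrections, going from electronic energy to electronic energy with zero-point energy at B3LYP-D3(BJ)/def2-SVP in the gas phase lowers the barrier, counted from the reactant at its lowest located minimum, by 1.1 kcal/mol. The enthalpy of activation is the difference in enthalpy between the saddle point and the reactant, that is, the electronic energy difference with zero-point and thermal terms included. For this quantity, going from electronic energy to enthalpy at B3LYP-D3(BJ)/def2-SVP in the gas phase lowers the barrier, counted from the reactant at its lowest located minimum, by 1.5 kcal/mol. At the free-energy stage, going from electronic energy to free energy (harmonic, 1 atm) at B3LYP-D3(BJ)/def2-SVP in the gas phase moves the barrier, counted from the reactant at its lowest located minimum, by 0.2 kcal/mol, which counts as about the same. When the low modes are handled after Grimme, going from electronic energy to free energy (low modes after Grimme, 1 atm) at B3LYP-D3(BJ)/def2-SVP in the gas phase moves the barrier, counted from the reactant at its lowest located minimum, by 0.3 kcal/mol, which counts as about the same. With the other standard state, the computed result is a barrier in free energy (harmonic, 1 M) above the reactant at its lowest located minimum at ωB97M-V/def2-TZVP//B3LYP-D3(BJ)/def2-SVP in the gas phase that comes to 44.0 kcal/mol.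

What do other functionals and basis sets give for the same structures? Set side by side, on the geometries optimised at B3LYP-D3(BJ)/def2-SVP, the saddle point's and those of the minima on both sides, the barrier in electronic energy above the reactant at its lowest located minimum in the gas phase comes to 36.8 kcal/mol at B3LYP-D3(BJ)/def2-SVP, 39.2 kcal/mol at PBE0-D3(BJ)/def2-SVP, 44.3 kcal/mol at ωB97X-D/def2-SVP, 42.8 kcal/mol at ωB97X-D/def2-TZVP and 43.8 kcal/mol at ωB97M-V/def2-TZVP. Against the level of the geometries, in electronic energy in the gas phase, the change from B3LYP-D3(BJ)/def2-SVP to PBE0-D3(BJ)/def2-SVP//B3LYP-D3(BJ)/def2-SVP raises the barrier, counted from the reactant at its lowest located minimum, by 2.4 kcal/mol. Likewise, in electronic energy in the gas phase, the change from B3LYP-D3(BJ)/def2-SVP to ωB97X-D/def2-SVP//B3LYP-D3(BJ)/def2-SVP raises the barrier, counted from the reactant at its lowest located minimum, by 7.5 kcal/mol. With the triple-zeta basis, in electronic energy in the gas phase, the change from B3LYP-D3(BJ)/def2-SVP to ωB97X-D/def2-TZVP//B3LYP-D3(BJ)/def2-SVP raises the barrier, counted from the reactant at its lowest located minimum, by 6.1 kcal/mol.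

The medium remains. For toluene, going from the gas phase to the SMD (solvation model based on density) continuum model of toluene at B3LYP-D3(BJ)/def2-SVP, in electronic energy, moves the barrier, counted from the reactant at its lowest located minimum, by 0.3 kcal/mol, which counts as about the same. For acetonitrile, going from the gas phase to the SMD (solvation model based on density) continuum model of acetonitrile at B3LYP-D3(BJ)/def2-SVP, in electronic energy, moves the barrier, counted from the reactant at its lowest located minimum, by 0.5 kcal/mol, which counts as about the same.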